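`CC(C)C[N@H+:1](C)[BH3-:6].O=[C:9]=[O:7]`

The group on N1 is the one thing that differs between the two reactants. In the isobutyl member the amine-borane is `[BH3-:6][N@@H+:1](C)CC(C)C`, and in the 4-chlorophenyl member it is `[BH3-:6][N@@H+:1](C)c1ccc(Cl)cc1`. In both, N1 bears a methyl group, H1 and B6, and B6 bears H6 and two further hydrogens. The isobutyl group reaches N1 through a methylene carbon. The 4-chlorophenyl group reaches it through a ring carbon, with the chlorine at the para position.

What happens to these atoms? With carbon dioxide, `O=C=O`, the isobutyl member runs as `CC(C)C[N@H+:1](C)[BH3-:6].O=[C:9]=[O:7]>>CC(C)C[N:1](C)[BH2:6].O=[CH:9][OH:7]`, and the 4-chlorophenyl member runs the same way. Two bonds form, H1-O7 and H6-C9, and two break, H1-N1 and B6-H6. The varied group therefore sits directly on a reacting atom, one that gives up H1 and stands next to B6.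

What should that group do to the barrier? The forecaster reasoned that the hydride half of the transfer would set the barrier. It reasoned that an isobutyl group would keep the nitrogen rich in electrons and make the boron hydride the readier donor. The forecaster expected a 4-chlorophenyl ring to pull density from nitrogen and leave the hydride less willing to go. It judged that the ring's help to the proton on nitrogen would be secondary. The forecaster concluded that the isobutyl member would have the lower barrier, and it guessed a size for the gap.

Unless the sentence names something else, read every energy as electronic energy at ωB97M-V/def2-TZVP on geometries from B3LYP-D3(BJ)/def2-SVP in the gas phase and every barrier as measured from the separated molecules. As for the direction of the effect, the blind forecast that the isobutyl member would have the lower barrier does not hold: the barrier in electronic energy above the separated molecules at ωB97M-V/def2-TZVP//B3LYP-D3(BJ)/def2-SVP in the gas phase for the 4-chlorophenyl member, 23.1 kcal/mol, is lower than that for the isobutyl member, 24.6 kcal/mol. The blind forecast of 2.0 kcal/mol for the gap by which the isobutyl member would lie below the other, both barriers taken in electronic energy above the separated molecules at ωB97M-V/def2-TZVP//B3LYP-D3(BJ)/def2-SVP in the gas phase, came out 3.5 kcal/mol too large. The barrier in electronic energy above the separated molecules at ωB97M-V/def2-TZVP//B3LYP-D3(BJ)/def2-SVP in the gas phase of the isobutyl member lies 1.5 kcal/mol above that of the 4-chlorophenyl member.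

How far has each bond come at the two transition states? Bond orders are Wiberg bond orders in the IAO basis and charges are IAO charges, at B3LYP-D3(BJ)/def2-SVP. The bonds to ask about at the atom that carries the group are H1-N1 and H1-O7. At the transition state of the isobutyl member, H1-O7 and H1-N1 are about equally far along, and H1-O7 and H1-N1 are about equally far along at the transition state of the 4-chlorophenyl member.

Then the bonds at H6, B6-H6 and H6-C9, one atom away from the group. At the transition state of the isobutyl member, B6-H6 and H6-C9 are about equally far along, and B6-H6 and H6-C9 are about equally far along at the transition state of the 4-chlorophenyl member.

How do these two pairs stand against each other? At the transition state of the isobutyl member, H1-N1 is less advanced than H6-C9, and at the transition state of the isobutyl member, H1-N1 is less advanced than B6-H6. H6-C9 is further along than H1-N1 at the transition state of the 4-chlorophenyl member, and B6-H6 is further along than H1-N1 at the transition state of the 4-chlorophenyl member.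

What do distances and charges show when the members stand side by side? Here the two members are about the same in the H1-O7 distance, the H6-C9 distance, the H1-N1 distance, the B6-H6 distance, the charge on H1, the charge on N1, the charge on B6, the charge on H6, the charge on C9 and the charge on O7, all at the transition state. As for the place on the path, the transition state is central in both members.

Where does the step end? Each member gives formic acid, `O=CO`, along with an aminoborane, `BN(C)CC(C)C` or `BN(C)c1ccc(Cl)cc1`. For these ends, the reaction energy in electronic energy between the separate, relaxed molecules of the two sides at ωB97M-V/def2-TZVP//B3LYP-D3(BJ)/def2-SVP in the gas phase for the 4-chlorophenyl member, -1.7 kcal/mol, is lower than that for the isobutyl member, 1.5 kcal/mol.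

The method of the geometries has its own pair of barriers: the barrier in electronic energy above the separated molecules at B3LYP-D3(BJ)/def2-SVP in the gas phase for the isobutyl member, 17.1 kcal/mol, is higher than that for the 4-chlorophenyl member, 15.3 kcal/mol.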